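Question: for the cycloaddition `C/[N+:4]([CH2-:6])=[CH:5]/C#N.COC(=O)[CH:8]=[CH2:9]>>COC(=O)[C@H:8]1[C@@H:5](C#N)[N:4](C)[CH2:6][CH2:9]1`, follow the changing bonds along the computed exo path, with the ester carbonyl s-trans to the reacting double bond beside it, and say where the transition state lies and what the barrier is.

Start with the drawn structures. The first partner, `C/[N+:4]([CH2-:6])=[CH:5]/C#N`, has a positively charged nitrogen N4 that carries a methyl group and sits between two carbons. One of them, C6, is a methylene end with the formal negative charge and nothing but hydrogens on it. On the other side, C5 is drawn doubly bonded to N4 and bears the cyano group. The second partner, `COC(=O)[CH:8]=[CH2:9]`, is an alkene: C8 carries the methyl ester group and C9 is an unsubstituted methylene end.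

The product `COC(=O)[C@H:8]1[C@@H:5](C#N)[N:4](C)[CH2:6][CH2:9]1` is a saturated five-membered ring with one nitrogen in it. Its ring atoms are N4, C5, C8, C9 and C6. In this ring the two substituted carbons are neighbours, and so are the two methylene carbons. Two bonds form: C5-C8 is a new bond, and C6-C9 is a new bond. C8-C9 drops to a single bond, and so does N4-C5. The formal charges on N4 and C6 are gone in the product, where N4 is a plain tertiary amine nitrogen.

This leaves several questions. How many stages does the path have? Where in the stretch of bond change does the saddle point come? What do the two carbon-carbon contacts look like there, and what do they look like at the product end? How high is the barrier?

Two conventions come before any number. On the measure of bonding, the bond orders are of Wiberg's kind, in the IAO basis. On the energies, what follows is electronic energy at B3LYP-D3(BJ)/def2-SVP in the gas phase wherever nothing else is named, with each barrier counted from the complex of the two partners.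

As to the course of the reaction, the path has a single stage. The place to look at next is the top of the profile, and there the things to read are the two contacts between the partners, C5-C8 and C6-C9. According to the calculation, the transition state comes at 27% of the stretch of the path in which the bonds change, and judged by how far the bond changes have come, the transition state is early. A point of the path right beside it gives the geometry: at 26% of the stretch of the path in which the bonds change the electronic energy at B3LYP-D3(BJ)/def2-SVP in the gas phase is 2.6 kcal/mol above the complex of the two partners, with C5-C8 at 2.70 Å (bond order 0.16), C6-C9 at 2.30 Å (0.30).

How does each new bond progress through the stretch? For the contact between the substituted carbons, C5-C8 reaches half of its change at 62% of the stretch of the path in which the bonds change. For the contact between the methylene ends, C6-C9 reaches half of its change at 40% of that stretch.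

Now the height. The path's own top corresponds to a barrier in electronic energy above the complex of the two partners at B3LYP-D3(BJ)/def2-SVP in the gas phase that comes to 2.6 kcal/mol. A single-point energy on the same geometries yields a barrier in electronic energy above the complex of the two partners at ωB97M-V/def2-TZVP//B3LYP-D3(BJ)/def2-SVP in the gas phase that comes to 4.4 kcal/mol.

Last, go to the product end of the stretch and look at the same two contacts again, now as members of the closing ring: at 97% of the stretch of the path in which the bonds change the electronic energy at B3LYP-D3(BJ)/def2-SVP in the gas phase is 35.7 kcal/mol below the complex of the two partners, with C5-C8 at 1.81 Å (bond order 0.81), C6-C9 at 1.56 Å (0.98).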